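`C[N:9]=[N+:4]=[N-:7].c1coc([C:1]#[CH:8])n1>>C[n:9]1[n:4][n:7][c:1](-c2ncco2)[cH:8]1`

`C[N:9]=[N+:4]=[N-:7].Fc1cccc([C:1]#[CH:8])c1>>C[n:9]1[n:4][n:7][c:1](-c2cccc(F)c2)[cH:8]1`

Read from left to right, both reactions drawn here are of one class: each is a 1,3-dipolar cycloaddition of an azide to an alkyne.

One group separates the two drawings: the oxazol-2-yl member has an oxazol-2-yl ring on C1 of the alkyne, and the 3-fluorophenyl member has a 3-fluorophenyl ring on that carbon. The rest is shared. The azide in both is methyl azide, with the methyl group on N9 of the straight chain N9-N4-N7 and N7 at the far end. The alkyne in both is a terminal one, with a hydrogen on C8. Two bonds form in both members, N9-C8 and N7-C1. No bond breaks as drawn: the azide chain stays joined, and C8-C1, a triple bond in the alkyne, stays on as a bond of the new ring. C1 takes a new bond, so the changed group sits directly on a reacting atom. In the oxazol-2-yl member, C1 is joined to the ring carbon between the ring oxygen and the ring nitrogen. In the 3-fluorophenyl member, the fluorine stands two ring bonds away from the carbon joined to C1. Each product is a triazole, a five-membered ring of N9, N4, N7, C1 and C8 that keeps the methyl group on N9.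

No lower barrier is named where the two lie within 1.0 kcal/mol; the energies at both levels rest on the geometries optimised at B3LYP-D3(BJ)/def2-SVP; the kind of energy and the medium stay the same throughout: electronic energy, in the gas phase; for either member a barrier is the height above the separated molecules. The oxazol-2-yl member comes to a barrier of 13.6 kcal/mol at B3LYP-D3(BJ)/def2-SVP, the 3-fluorophenyl member to one of 14.8 kcal/mol: the two lie 1.2 kcal/mol apart, and the oxazol-2-yl member has the lower barrier. At ωB97M-V/def2-TZVP the calculation gives 18.5 kcal/mol for the oxazol-2-yl member and 20.2 kcal/mol for the 3-fluorophenyl member; between the two lies a gap of 1.7 kcal/mol, the oxazol-2-yl member being the lower. The barriers move by +4.9 kcal/mol for the oxazol-2-yl member and by +5.4 kcal/mol for the 3-fluorophenyl member between B3LYP-D3(BJ)/def2-SVP and ωB97M-V/def2-TZVP; taken as the 3-fluorophenyl member's barrier less the oxazol-2-yl member's, the gap is +1.2 kcal/mol at B3LYP-D3(BJ)/def2-SVP and +1.7 kcal/mol at ωB97M-V/def2-TZVP, a move of 0.5 kcal/mol. Over 420 counted pairs, made of 327 reactions of this class, the same change of level moves a barrier by 6.0 kcal/mol in the median and a pair's gap by 0.4 kcal/mol, sizes without sign; eight of ten gaps move by 0.7 kcal/mol or less; where the gap is called at B3LYP-D3(BJ)/def2-SVP, in 226 pairs, the order holds at ωB97M-V/def2-TZVP in 192, turns in 1 and is too close to call in 33; this pair is one of those counted. Should a further pair of this class come up, the gap at B3LYP-D3(BJ)/def2-SVP stands for the gap at ωB97M-V/def2-TZVP, give or take 0.7 kcal/mol in eight cases of ten; a single barrier is another matter: its median move, 6.0 kcal/mol, is at least twice the gap's, 0.4 kcal/mol; how true either level is lies outside these numbers. The gap of this pair moves by 0.5 kcal/mol, which lies within the 0.7 kcal/mol that covers eight cases of ten; the pair's order holds: the oxazol-2-yl member has the lower barrier at B3LYP-D3(BJ)/def2-SVP and at ωB97M-V/def2-TZVP.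

How often such an estimate holds was counted on some computed cases of the class; for further cases it may hold less often.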